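`C[CH:7]=[CH2:5].[CH3:8][CH:2]=[CH2:3]`

Let us draw the ring on the board, going round it atom by atom: C5, H8, C8, C2, C3, C7, and back to C5. Six atoms, and every bond that changes lies on this loop. The two molecules that supply them are the same compound in two roles. One propene, `C[CH:7]=[CH2:5]`, brings its double bond C7-C5, with the methyl group standing on C7. The other, `[CH3:8][CH:2]=[CH2:3]`, brings its double bond C3-C2 and, next door, the methyl carbon C8 with the hydrogen H8 on it.

Now we read off the product, `C[CH:7]([CH3:5])[CH2:3][CH:2]=[CH2:8]`. C7-C3 forms, and this is the new carbon-carbon link between the two molecules. C5-H8 forms, which turns the methylene end C5 into a methyl group. C8-H8 breaks. Around these three, the remaining ring bonds shift: C7-C5 drops to a single bond, C3-C2 drops to a single bond, and C2-C8 rises to a double bond. So the hydrogen changes owner, the double bond of the second propene moves over by one position, and the two molecules end up as one branched alkene, `C=CCC(C)C`.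

What do we want to know? Where on the path does the transition state lie? Do the three bonds made and broken change together, or one after the other? How high is the barrier?

We need conventions for that. For the bookkeeping of bonds, charges are IAO charges and bond orders are Wiberg bond orders in the IAO basis. For the energies, what follows is electronic energy at B3LYP-D3(BJ)/def2-SVP in the gas phase wherever nothing else is named, with each barrier counted from the complex of the two partners.

We start on the reactant side of the path and look at three things: how close H8 has come to C5, how close C3 has come to C7, and what hold C8 still has on H8. In the calculation, at 24% of the stretch of the path in which the bonds change the electronic energy at B3LYP-D3(BJ)/def2-SVP in the gas phase is 22.4 kcal/mol above the complex of the two partners, with C5-H8 at 1.83 Å (bond order 0.09), C7-C3 at 2.34 Å (0.14), C8-H8 at 1.11 Å (0.84).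

Next we ask for the shape of the whole change, and along the path the bonds change in one stage. As for the top, the transition state comes at 48% of the stretch of the path in which the bonds change, and judged by how far the bond changes have come, the transition state is central. How do the three bonds stand relative to each other there? C5-H8, C7-C3 and C8-H8 are about equally far along at the transition state. We can put a mark on the path for each of them: C8-H8 reaches half of its change at 49% of the stretch of the path in which the bonds change, C5-H8 reaches half of its change at 50% of that stretch, and C7-C3 reaches half of its change at 51% of that stretch.

Now the height. The saddle point of this path corresponds to a barrier in electronic energy above the complex of the two partners at B3LYP-D3(BJ)/def2-SVP in the gas phase that comes to 32.2 kcal/mol. A single-point energy on the same geometries yields a barrier in electronic energy above the complex of the two partners at ωB97M-V/def2-TZVP//B3LYP-D3(BJ)/def2-SVP in the gas phase that comes to 38.9 kcal/mol.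

What remains is the product end. There we look at the same three distances again: H8 against its new carbon C5, H8 against its old carbon C8, and the carbon-carbon contact between C7 and C3. The computed path shows that at 97% of the stretch of the path in which the bonds change the electronic energy at B3LYP-D3(BJ)/def2-SVP in the gas phase is 3.2 kcal/mol below the complex of the two partners, with C5-H8 at 1.10 Å (bond order 0.91), C7-C3 at 1.75 Å (0.91), C8-H8 at 1.95 Å (0.04).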